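In `O[C:1](O)=[O:4].C[CH:5](N)N>>C[C:5](N)(N)[C:1](O)(O)[OH:4]` the bonds to make are C5-C1 and H5-O4, and the bond to break is C5-H5. The steps of its class are taken from two public data sets and computed anew: those in which the same pattern of bonds between the same elements forms, breaks and changes in order.

Two small molecules meet here. One is carbonic acid, `[O:4]=[C:1](O)O`: a single carbon, C1, that carries two hydroxyl groups and a doubly bonded oxygen, O4. The other is the diamine `C[CH:5](N)N`, a two-carbon chain with both amino groups on the same carbon. That carbon is C5, and its four single bonds go to a methyl group, the two amino groups and one hydrogen, H5. Neither molecule carries a formal charge as drawn. The hydrogens of the methyl group, those of the amino groups and those of the two hydroxyl groups on C1 stand outside the bonds that change.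

Read as a whole, the C5-H5 bond adds across the double bond between C1 and O4. C5 takes C1 as a new neighbour in the place that H5 held, and H5 goes to O4. C1-O4 drops to a single bond in the same step. So each reacting carbon has a nitrogen or an oxygen beside it: C5 holds two nitrogens, and C1 holds three oxygens. At the saddle point the reacting atoms C5, C1, O4 and H5 form a ring of four atoms.

The product, `C[C:5](N)(N)[C:1](O)(O)[OH:4]`, is new in its carbon-carbon bond between C5 and C1 and in the hydroxyl group that O4 and H5 now make up, the third on C1.

Counted from the separated molecules: electronic energies, gas phase, geometries from B3LYP-D3(BJ)/def2-SVP throughout. At M06-2X/def2-TZVP this step's barrier is 79.6 kcal/mol, at ωB97M-V/def2-TZVP 80.4 kcal/mol: a move by +0.8 kcal/mol. The 89 steps of its class computed alike show +0.6 kcal/mol in the median for that change, eight of ten between -0.9 kcal/mol and +1.2 kcal/mol: this step lies inside that span. The barrier at M06-2X/def2-TZVP with the class's median added came within 1.5 kcal/mol of the barrier at ωB97M-V/def2-TZVP in eight of ten or more of these steps: allow for as much on a next step of the class. For this step too the sum came within the allowance: 80.2 kcal/mol, 0.2 kcal/mol from its barrier at ωB97M-V/def2-TZVP; taken as it is, the barrier at M06-2X/def2-TZVP misses that at ωB97M-V/def2-TZVP by 0.8 kcal/mol; this step is one of the 89 steps counted.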